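Bonds to make and break, read off `C[C:9]1=[C:2](c2ccccc2)[N:7](C)[C:5](=[O:8])[C:6]1=O>>C[C:9](/[C:2](c1ccccc1)=[N:7]/C)=[C:6]=O.[C-:5]#[O+:8]`: N7-C5 and C5-C6 break, and no pair of atoms that starts unbonded gets a new bond.

As drawn, from left to right, this step is a loss of carbon monoxide from a pyrrole-2,3-dione to an imidoylketene.

The reactant is built on one five-membered ring of a nitrogen and four carbons, and that ring holds two neighbouring carbonyl groups. C5 is the carbonyl carbon bonded to the ring nitrogen, and O8 is its oxygen. With N7-C5 and C5-C6 cut, C5 and O8 come out of the ring as one unit, and that unit is the smaller product, a molecule of just two atoms. C5-O8 is drawn double in the reactant and triple in the product, where C5 has a formal negative charge and O8 a formal positive one. The larger product is an open chain. N7-C2 rises to a double bond, giving an imine unit. C9-C2 drops to a single bond. C6-C9 rises to a double bond. C6 is the other ring carbonyl carbon, and in the product it has double bonds on both sides, one to C9 and one to its oxygen: that is the ketene unit. N7 carries a methyl group. C2 carries a phenyl group. C9 carries a methyl group of its own.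

The class is one in which one molecule becomes two; a reaction energy here is the product side's energy less the reactant side's, taken between the separate, relaxed molecules of the two sides; the geometries, the harmonic frequencies and the energies all come from one level, B3LYP-D3(BJ)/def2-SVP in the gas phase; 298.15 K, every species an ideal gas at 1 atm. In electronic energy the reaction energy is 43.1 kcal/mol, in free energy 26.8 kcal/mol: this step's correction comes to -16.3 kcal/mol. The entropy term alone comes to -13.1 kcal/mol: two molecules move and turn freely where one did, and what was vibration is now free motion; the remaining -3.2 kcal/mol of the correction comes from zero-point energy and thermal enthalpy. Class aside, over 8,144 computed steps in which one molecule becomes two, none larger than 24 non-hydrogen atoms, the median of the corrections is -15.1 kcal/mol and four in five fall between -17.1 kcal/mol and -13.3 kcal/mol; a step of an unknown class can go by this: take 15.1 kcal/mol off its electronic reaction energy, give or take 2.0 kcal/mol. The margin is too narrow for some kinds of splitting, though, which take off about 18 kcal/mol. Narrowed to this class (226 counted steps) the median correction is -16.5 kcal/mol and four in five fall between -17.0 kcal/mol and -15.8 kcal/mol; this step's own correction lies inside that range. On a further step of the class the estimate of the reaction energy in free energy is its electronic reaction energy less 16.5 kcal/mol, give or take 0.7 kcal/mol (how far that range reaches from its median); what the margin covers is the correction's spread, not the error of a reaction energy. Here the rule by the count of molecules yields 28.0 kcal/mol and the calculation 26.8 kcal/mol: a gap of 1.2 kcal/mol, inside that rule's margin of 2.0 kcal/mol. By the class's median, 43.1 kcal/mol less 16.5 kcal/mol, the estimate for this step is 26.6 kcal/mol: a gap of 0.2 kcal/mol to the computed 26.8 kcal/mol, inside the class's margin of 0.7 kcal/mol; the nearer estimate is the class's. For steps of this kind the more reliable ωB97M-V/def2-TZVP puts the electronic reaction energy about 11 kcal/mol lower than B3LYP-D3(BJ)/def2-SVP does, which would make it about +32 kcal/mol for this step.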